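The reactant `[H]/N=[C:1]1/[N:4]=[CH:8]N=[C:7]1C` is a five-membered ring that holds two nitrogen atoms. C1 carries an exocyclic imine group and is joined within the ring to N4 on one side and to C7 on the other. C7 carries a methyl group and is doubly bonded to the second ring nitrogen. C8 bears one hydrogen atom and sits between N4 and that second nitrogen. In the product `C[C:7]1=N[C@H:8]1[N:4]=[C:1]=N` a three-membered ring is made up of C7, C8 and the nitrogen between them, and N4 hangs from C8 as the inner end of a cumulated chain that runs through C1 to the former imine nitrogen. Two changes can be read directly from the drawings: C1-C7 breaks and C7-C8 forms. The double bond drawn between C8 and N4 in the reactant is drawn single in the product, and the single bond between C1 and N4 is drawn double. With labels the step is `[H]/N=[C:1]1/[N:4]=[CH:8]N=[C:7]1C>>C[C:7]1=N[C@H:8]1[N:4]=[C:1]=N`.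

A forecaster who saw only these structures reasoned as follows. The forecaster argued that cleavage of the ring bond costs the delocalisation of the conjugated five-membered ring. It reasoned that closure of the small ring is the costly part and would therefore come afterwards. The ring was expected to open, the cumulated unit to develop, and only then was C7 expected to swing onto C8. The forecaster judged that the product should lie well above the reactant, so that the transition state should look like the product. With the two events so separated, the forecaster pictured a path in two stages through a single transition state. For the height, it reasoned that loss of conjugation and the cost of the small ring would be offset in part by the stability of the cumulated unit.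

Two conventions are needed for following the path. On the bonding measures, by bond order is meant the Wiberg bond order in the IAO basis, by charge the IAO charge. On the energies, what follows is electronic energy at B3LYP-D3(BJ)/def2-SVP in the gas phase wherever nothing else is named, with each barrier counted from the minimum at the reactant end of the path.

The place to look at the start of the stretch is the pair of distances from C7, one to C1 and one to C8. In the calculation, at 25% of the stretch of the path in which the bonds change the electronic energy at B3LYP-D3(BJ)/def2-SVP in the gas phase is 33.9 kcal/mol above the minimum at the reactant end of the path, with C7-C8 at 2.20 Å (bond order 0.02), C1-C7 at 2.00 Å (0.68). What to watch next is the same pair near the top of the profile, where the four reacting atoms C1, N4, C8 and C7 form a ring. There, at 75% of that stretch the energy is 78.4 kcal/mol, with C7-C8 at 1.96 Å (bond order 0.38), C1-C7 at 2.54 Å (0.16).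

Where does the saddle point itself lie? On the computed path the transition state lies at 78% of the stretch of the path in which the bonds change. The blind forecast that the transition state would be late holds: judged by how far the bond changes have come, the transition state is late.

Which of the two bonds moves ahead of the other? As to the sequence, the forecast that C1-C7 would change before C7-C8 along the path holds: along the path C7-C8 lags behind C1-C7. Concerning the form of the path, the forecast that the path would run in two stages does not hold: along the path the bonds change in one stage.

How high is the climb? The optimised path yields a barrier in electronic energy above the minimum at the reactant end of the path at B3LYP-D3(BJ)/def2-SVP in the gas phase that comes to 78.9 kcal/mol. Single-point energies on the same geometries give a barrier in electronic energy above the minimum at the reactant end of the path at ωB97M-V/def2-TZVP//B3LYP-D3(BJ)/def2-SVP in the gas phase that comes to 81.9 kcal/mol. For the height, the blind forecast of 50.0 kcal/mol for the barrier in electronic energy above the minimum at the reactant end of the path at B3LYP-D3(BJ)/def2-SVP in the gas phase was 28.9 kcal/mol too low.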